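Let us put the two structures side by side on the board and start where the forecaster started. To the forecaster this step was a shift of a carbon group from a nitrogen to the carbon next to it. The drawing is `NC(=O)C1C[CH:4]1[NH:1][C-:8]=[NH2+]` on the left and `[H]/[N:1]=[C:8](\N)[CH:4]1CC1C(N)=O` on the right. In the reactant N1 bears the cyclopropyl carbon C4 and is bonded to C8, which is drawn with a formal negative charge and a double bond to a protonated nitrogen. In the product the formal charges are gone and C4 sits on C8. We need two changes: C4-N1 breaks and C4-C8 forms. The three reacting atoms make a triangle on the way.

Now the reasoning from the structures alone. The forecaster pictured C4 sliding from N1 over to C8 within that triangle. It reasoned that the electron pair of the breaking bond would stay largely on N1, so that C4 would migrate with some cation-like character. The forecaster mistakenly thought that a cyclopropyl carbon should tolerate this well, when in fact a cyclopropane ring carbon bears positive charge poorly; it also thought that the amide group on the neighbouring ring carbon should matter little. The forecaster judged such shifts to be orbitally awkward, so it expected a barrier that these features would only partly relieve. On geometry, the forecaster reasoned that the loss of the two formal charges should pull the transition state toward the reactant side. It therefore expected the breaking bond to be stretched but still short of cleavage, and it expected the forming bond to be still long. Against that pull the forecaster weighed the need to bring C4 over to C8 in a tight triangle, and it concluded that the transition state would be central.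

So much for the whiteboard reasoning; now we go through the calculation, geometry to begin with. We start with the bond that goes. The optimised path has C4-N1 at 1.44 Å at the reactant end of the path, and the saddle point shows C4-N1 at 1.76 Å at the transition state. The forecast of 1.90 Å for C4-N1 came out 0.14 Å too long, which counts as a hit.

Next the bond that comes. At the saddle point we find C4-C8 at 1.78 Å, and the path ends with C4-C8 at 1.50 Å at the product end of the path. For this distance, the blind forecast of 2.10 Å for C4-C8 at the transition state came out 0.32 Å too long.

How far have the two bonds come at that point? A word on definitions before we answer: bond orders are Wiberg bond orders in the IAO basis and charges are IAO charges, at B3LYP-D3(BJ)/def2-SVP. In the computed structure C4-C8 has made 52% of its change in bond order at the transition state, and C4-N1 has made 48% of its change in bond order. We can add that on average the two forming and breaking bonds stand at 50% of their change in bond order, with a synchronicity of 0.97 at the transition state. As to where on the path this structure lies, the blind forecast that the transition state would be central holds: this is a central transition state.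

What remains is the height of the climb. We fix the convention once: what follows is electronic energy at M06-2X/def2-TZVP on geometries from B3LYP-D3(BJ)/def2-SVP in the gas phase wherever nothing else is named, with each barrier counted from the minimum at the reactant end of the path. Between the two ends of the path we have a reaction energy of -31.9 kcal/mol in electronic energy between the minima at the two ends of the path at M06-2X/def2-TZVP//B3LYP-D3(BJ)/def2-SVP in the gas phase. For the shift itself the calculation gives a barrier of 63.7 kcal/mol in electronic energy above the minimum at the reactant end of the path at M06-2X/def2-TZVP//B3LYP-D3(BJ)/def2-SVP in the gas phase. On that number, the blind forecast of 28.0 kcal/mol for the barrier in electronic energy above the minimum at the reactant end of the path at M06-2X/def2-TZVP//B3LYP-D3(BJ)/def2-SVP in the gas phase came out 35.7 kcal/mol too low.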